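`N#Cc1ccc([C@:6]23O[C@H:5]([CH:4]=[CH:1]2)[C:8](C(F)(F)F)=[C:9]3C(F)(F)F)cc1>>N#Cc1ccc(-[c:6]2o[cH:5][c:8](C(F)(F)F)[c:9]2C(F)(F)F)cc1.[CH:1]#[CH:4]`

`FC(F)[C@@:6]12O[C@@H:5]([CH:4]=[CH:1]1)[C:8](C(F)(F)F)=[C:9]2C(F)(F)F>>FC(F)[c:6]1o[cH:5][c:8](C(F)(F)F)[c:9]1C(F)(F)F.[CH:1]#[CH:4]`

As drawn, from left to right, either reaction is a retro-Diels-Alder loss of an alkyne from a 7-oxanorbornadiene to a furan.

Both the 4-cyanophenyl member and the difluoromethyl member start from one bicyclic core: a six-membered carbon ring spanned by a single oxygen bridge, which gives two five-membered rings that share the oxygen. The bridgehead carbons are C5 and C6, and the oxygen is bonded to both. C5 carries a hydrogen. Two carbon-carbon double bonds link the bridgeheads by separate routes: C4-C1 has a hydrogen on each carbon, and C9-C8 has a trifluoromethyl group on each carbon.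

In both reactions C6-C1 and C5-C4 break, and no bond forms between atoms that were apart. C1 and C4 depart as acetylene, their double bond now a triple bond. In the ring that remains, C6-C9 rises to a double bond, C8-C5 rises to a double bond and C9-C8 drops to a single bond, while the oxygen stays bonded to C5 and C6. That ring is the furan.

The one group that is changed sits directly on C6, an atom of the breaking bond C6-C1: a 4-cyanophenyl ring in the 4-cyanophenyl member, a difluoromethyl group in the difluoromethyl member. Each furan product carries that group on C6, beside the ring oxygen, with trifluoromethyl groups on C8 and C9 and a hydrogen on C5. Acetylene is the second product of each reaction.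

Each structure is the one optimised at B3LYP-D3(BJ)/def2-SVP, whatever the level of its energy; the two barriers have one kind of zero: the reactant at its lowest located minimum; the barriers are told in electronic energy, in the gas phase; two barriers that lie 1.0 kcal/mol or less apart count as too close to call.

For the 4-cyanophenyl member the barrier at B3LYP-D3(BJ)/def2-SVP is 34.8 kcal/mol, for the difluoromethyl member it is 37.0 kcal/mol, a gap of 2.2 kcal/mol with the 4-cyanophenyl member as the lower.

At B3LYP-D3(BJ)/def2-TZVP, the 4-cyanophenyl member has a barrier of 33.9 kcal/mol and the difluoromethyl member one of 35.8 kcal/mol, a gap of 1.9 kcal/mol with the 4-cyanophenyl member as the lower.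

The barriers move by -0.9 kcal/mol for the 4-cyanophenyl member and by -1.2 kcal/mol for the difluoromethyl member between B3LYP-D3(BJ)/def2-SVP and B3LYP-D3(BJ)/def2-TZVP; with its sign, as the difluoromethyl member's barrier less the 4-cyanophenyl member's, the gap reads +2.2 kcal/mol and then +1.9 kcal/mol: a move of 0.3 kcal/mol.

Among 202 counted pairs that 157 reactions of the class form, the median size of a barrier's move is 1.6 kcal/mol, that of a gap's move 0.2 kcal/mol; 0.4 kcal/mol or less holds for eight of ten gaps; the order that is called at B3LYP-D3(BJ)/def2-SVP, in 95 pairs, stands at B3LYP-D3(BJ)/def2-TZVP in 87, is turned round in none and is too close to call in 8; this pair is one of those counted.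

For a further pair of this class, what the gap is at B3LYP-D3(BJ)/def2-SVP serves as the estimate at B3LYP-D3(BJ)/def2-TZVP, and 0.4 kcal/mol is what eight of ten keep within; a barrier by itself moves by 1.6 kcal/mol in the median, at least twice as far as a gap (0.2 kcal/mol); the 0.4 kcal/mol comes from the spread of the gaps' moves and holds nothing of the error of either level.

Worked on this pair: a move of 0.3 kcal/mol, within the 0.4 kcal/mol that eight of ten keep; the 4-cyanophenyl member has the lower barrier at B3LYP-D3(BJ)/def2-SVP and at B3LYP-D3(BJ)/def2-TZVP alike: the order holds.

How often such an estimate holds was counted on some computed cases of the class; for further cases it may hold less often.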